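`C=[C:8]([O:4][C:1](=C)C)[O:6]C`

C1-O6 forms. C1-O4 breaks, and C8-O6 breaks. That is the whole job as I read it from `C=[C:8]([O:4][C:1](=C)C)[O:6]C`.

I check who sits where. C8 carries two oxygens, O4 and O6. O6 bears the methyl group. O4 links C8 to C1, the carbon of the propenyl group. On the product side I find `C=[C:1](C)[O:6]C` and `C=[C:8]=[O:4]`. So the methoxy oxygen moves from C8 to C1, and C8 keeps O4. C8-O4 rises to a double bond in the ketene.

I count the reacting atoms: C1, O4, C8, O6. At the saddle point they form a ring of four atoms.

The saddle point and the minima on both sides were optimised at B3LYP-D3(BJ)/def2-SVP. The other levels are single points on those geometries. My convention for the energies: what follows is electronic energy at B3LYP-D3(BJ)/def2-SVP in the gas phase wherever nothing else is named, with each barrier counted from the minimum at the reactant end of the path.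

Now my questions. How high is the barrier for this step? By how much does the number differ when I take another level? Which way does each shift go?

I take the shifts one level at a time. I begin with the level that keeps the basis set. Here, going from B3LYP-D3(BJ)/def2-SVP to B3LYP/def2-SVP//B3LYP-D3(BJ)/def2-SVP, in electronic energy in the gas phase, raises the barrier, counted from the minimum at the reactant end of the path, by 1.5 kcal/mol.

Next I take a level with another basis set. In this case, going from B3LYP-D3(BJ)/def2-SVP to M06-2X/def2-TZVP//B3LYP-D3(BJ)/def2-SVP, in electronic energy in the gas phase, raises the barrier, counted from the minimum at the reactant end of the path, by 4.2 kcal/mol.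

One level remains. For it, going from B3LYP-D3(BJ)/def2-SVP to ωB97M-V/def2-TZVP//B3LYP-D3(BJ)/def2-SVP, in electronic energy in the gas phase, moves the barrier, counted from the minimum at the reactant end of the path, by 0.7 kcal/mol, which counts as about the same.

Now the barriers themselves, in that order of levels. At the geometry's own level the step has a 61.4 kcal/mol barrier in electronic energy above the minimum at the reactant end of the path at B3LYP-D3(BJ)/def2-SVP in the gas phase. The second entry is a 62.9 kcal/mol barrier in electronic energy above the minimum at the reactant end of the path at B3LYP/def2-SVP//B3LYP-D3(BJ)/def2-SVP in the gas phase. The third is a 65.6 kcal/mol barrier in electronic energy above the minimum at the reactant end of the path at M06-2X/def2-TZVP//B3LYP-D3(BJ)/def2-SVP in the gas phase. The fourth is a 62.1 kcal/mol barrier in electronic energy above the minimum at the reactant end of the path at ωB97M-V/def2-TZVP//B3LYP-D3(BJ)/def2-SVP in the gas phase.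

What separates the two ends of the path? I go through the levels again. The calculation gives a reaction energy of 4.9 kcal/mol in electronic energy between the minima at the two ends of the path at B3LYP-D3(BJ)/def2-SVP in the gas phase. Then comes a reaction energy of 4.4 kcal/mol in electronic energy between the minima at the two ends of the path at B3LYP/def2-SVP//B3LYP-D3(BJ)/def2-SVP in the gas phase. After that I have a reaction energy of 6.0 kcal/mol in electronic energy between the minima at the two ends of the path at M06-2X/def2-TZVP//B3LYP-D3(BJ)/def2-SVP in the gas phase. I close the list with a reaction energy of 4.4 kcal/mol in electronic energy between the minima at the two ends of the path at ωB97M-V/def2-TZVP//B3LYP-D3(BJ)/def2-SVP in the gas phase.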